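What changes when this four-membered ring opens, and what can I carry over to the next ring of the same class?

Take the drawing as it stands: `CO[C:2]1=[C:5](OC)[C@H:9](COC(C)=O)[C:3]1=O>>CO[C:2](/[C:5](OC)=[CH:9]/COC(C)=O)=[C:3]=O`. On the left, a methoxy group sits on C2 and another on C5, and these two carbons share the double bond of the ring. C9 carries one hydrogen and a methylene group, and that methylene is joined to the oxygen of an acetate, which places the ester group one carbon away from the ring. C9 is also drawn as a stereocentre. C3 carries the ring's carbonyl oxygen and has C2 and C9 as its neighbours in the ring. Go round the ring and you pass C2, C5, C9 and C3, then arrive at C2 again. One methoxy group therefore stands right next to the carbonyl carbon, and the other stands right next to the carbon with the side chain.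

The step drawn here, read from left to right, is an electrocyclic ring opening of a cyclobutenone to a vinylketene.

Now for the bonds, all four of which lie inside the ring. C3-C9 breaks, and that bond is the one that opens the ring. No new bond forms between atoms that were apart in the reactant; the other three changes are changes of order. C3-C2 rises to a double bond. C5-C9 rises to a double bond. C2-C5 drops to a single bond. The product is an open chain: C3 now bears two double bonds, one to its oxygen and one to C2, and this is the ketene end, with a methoxy group on C2. C9 is now a doubly bonded carbon, no longer a stereocentre, and it bears its hydrogen and the methylene of the acetate. The ester group itself has no bond on the list of changes, and neither do the two methoxy groups.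

Counted from the reactant at its lowest located minimum; in this class one molecule passes through the saddle point; all at B3LYP-D3(BJ)/def2-SVP, geometries and harmonic frequencies too, as an ideal gas at 298.15 K and 1 atm. The Gibbs free energy of activation is the electronic barrier plus the changes in zero-point energy and thermal enthalpy, plus the entropy term, which is minus the temperature times the change in entropy. A correction of -1.0 kcal/mol leads from 25.5 kcal/mol in electronic energy to 24.5 kcal/mol in free energy. In the 606 reactions counted for this class the median correction is -1.8 kcal/mol, four in five from -2.4 kcal/mol to -1.3 kcal/mol; here it lies over that range. For a further reaction of the class: its electronic barrier less 1.8 kcal/mol, margin 0.6 kcal/mol: enough in at least four of five counted reactions. Here: 23.7 kcal/mol with the median correction, 24.5 kcal/mol by the calculation: 0.8 kcal/mol apart, outside the margin.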